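In `C[C@@H](O)[C@@H:9]([OH:4])[CH:6]=[O:3]>>C[C@@H](O)[C:9](=[O:4])[CH2:6][OH:3]` the bonds to be made are C6-H9 and O3-H4, and the bonds to be broken are C9-H9 and O4-H4. In this step a carbon-hydrogen bond forms, a hydrogen-oxygen bond forms, a carbon-hydrogen bond breaks, a hydrogen-oxygen bond breaks, a carbon-oxygen single bond becomes a double bond and a carbon-oxygen double bond becomes a single bond; the steps of its class, steps that start from one molecule, taken from two public data sets and computed anew, all share this pattern of bonds between the same elements. For the class it counts which bonds change and which of them share an atom, nothing else in the molecule; no member has more than 10 non-hydrogen atoms.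

The reactant, `C[C@@H](O)[C@@H:9]([OH:4])[CH:6]=[O:3]`, is an open four-carbon chain with an aldehyde group at one end, a methyl group at the other, and a hydroxyl group on each of the two inner carbons. The aldehyde carbon is C6, which bears one hydrogen and is double-bonded to O3, and O3 bears no hydrogen. C6 is bonded directly to C9, a stereocentre as drawn. C9 carries H9 and the hydroxyl group O4-H4, and its remaining bond goes to the inner carbon that holds the methyl group and the second hydroxyl group. C9-O4 rises to a double bond, and C6-O3 drops to a single bond. At the saddle point the reacting atoms form a ring of six atoms. The product, `C[C@@H](O)[C:9](=[O:4])[CH2:6][OH:3]`, is a ketone with its carbonyl group at C9, and O4 is now its carbonyl oxygen. C9 is no longer a stereocentre as drawn. C6 is now the carbon of a hydroxymethyl group, with the former H9 as one of its two hydrogens, and O3 bears the former H4.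

B3LYP-D3(BJ)/def2-SVP for energies, geometries and harmonic frequencies alike, an ideal gas at 298.15 K and 1 atm; in this class one molecule passes through the saddle point, and barriers count from the minimum at the reactant end of the path. A free energy of activation holds more than the electronic barrier: the changes in zero-point energy and thermal enthalpy, and the entropy change times minus the temperature. This step's barrier is 41.9 kcal/mol in electronic energy and 38.9 kcal/mol in free energy: a correction of -3.0 kcal/mol. In the 76 steps counted for this class the median correction is -3.2 kcal/mol, four in five from -4.3 kcal/mol to -2.5 kcal/mol; this step's correction lies inside that range. A margin of 1.1 kcal/mol around the electronic barrier less 3.2 kcal/mol took in at least four in five of these steps: keep it for a further step. What the median correction gives here, 38.7 kcal/mol, misses the computed 38.9 kcal/mol by 0.2 kcal/mol: inside the margin.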